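Exam question: follow the reaction below along its computed path, from the reactant end to the product end, and state where the transition state lies and how high the barrier is.

The answer starts at the reactant end of the path, with the reaction as drawn: `COC(=O)[c:2]1[n:10][cH:11][cH:3][n:1][n:6]1.C[C:7](C(F)(F)F)=[CH2:8]>>COC(=O)[C@@:2]12[N:10]=[CH:11][C@@H:3]([N:1]=[N:6]1)[CH2:8][C@:7]2(C)C(F)(F)F`

The step drawn here, read from left to right, is a Diels-Alder reaction of an azine with an alkene.

The left-hand molecule is a six-membered ring that runs C2, N10, C11, C3, N1, N6 and back to C2. It holds three nitrogens and three carbons. C2 carries the methyl ester group, C11 and C3 each carry a hydrogen, and N1 and N6 are bonded to each other. C2 and C3 stand opposite each other across the ring. The alkene has its double bond between C7 and C8: C8 is a methylene end, and C7 carries a methyl group and a trifluoromethyl group.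

On the right-hand side, C2-C7 and C3-C8 are the two new bonds. Three two-atom bridges now join C2 and C3: N10 with C11, N6 with N1, and C7 with C8. In the drawn product, C7-C8 drops to a single bond, N6-N1 rises to a double bond and N10-C11 rises to a double bond. C2-N6, C2-N10, N1-C3 and C11-C3 are drawn as single bonds there. The ester group stays on C2, and the hydrogen stays on C3.

Energies and bond orders come next. Unless something else is named, an energy here is an electronic energy at B3LYP-D3(BJ)/def2-SVP in the gas phase, and a barrier is counted from the complex of the two partners. The bond orders are of Wiberg's kind, in the IAO basis.

The atoms to watch are C2 and C7, and C3 and C8. 27% into the stretch of the path in which the bonds change, the electronic energy at B3LYP-D3(BJ)/def2-SVP in the gas phase stands at 18.7 kcal/mol above the complex of the two partners; C2-C7 is 2.55 Å long (bond order 0.12), C3-C8 is 2.28 Å long (0.19). The path runs in one stage.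

Where on the path of C2-C7 and C3-C8 does the transition state lie? The transition state lies at 49% of the stretch of the path in which the bonds change.

How far have the changes around C2 and C3 come there? Judged by how far the bond changes have come at the transition state, 42% on average (under 40% early, over 60% late), the transition state is central; the per cent of the stretch says where it lies on the way, which is another measure.

How high is the barrier for closing C2-C7 and C3-C8? The climb comes out as a 23.9 kcal/mol barrier in electronic energy above the complex of the two partners at B3LYP-D3(BJ)/def2-SVP in the gas phase. Beside it stands a 27.0 kcal/mol barrier in electronic energy above the complex of the two partners at ωB97M-V/def2-TZVP//B3LYP-D3(BJ)/def2-SVP in the gas phase.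

Then come C2-C7 and C3-C8 once more. 77% into the stretch of the path in which the bonds change, the electronic energy at B3LYP-D3(BJ)/def2-SVP in the gas phase stands at 13.3 kcal/mol above the complex of the two partners; C2-C7 is 2.08 Å long (bond order 0.61), C3-C8 is 1.65 Å long (0.86).

The point at 77% of that stretch is not the path's end: its energy stands 18.4 kcal/mol above the minimum at the product end of the path. The step has a reaction energy of -5.1 kcal/mol in electronic energy between the minima at the two ends of the path at B3LYP-D3(BJ)/def2-SVP in the gas phase. For steps of this kind the more reliable ωB97M-V/def2-TZVP puts the reaction energy about 6 kcal/mol lower than B3LYP-D3(BJ)/def2-SVP does, which would make it about -11 kcal/mol for this step.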